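The drawing `C[Si](C)(C)C/[N:7]=[CH:9]/[CH:1]=[C:5](/C)[CH3:3]>>C[Si](C)(C)C[NH:7]/[CH:9]=[CH:1]\[C:5](C)=[CH2:3]` puts a trimethylsilylmethyl group on the imine nitrogen N7 and two methyl groups on C5, one of them the carbon C3 that carries H3. The step drawn here, read from left to right, is a [1,5] sigmatropic shift of hydrogen from a methyl group, cis to the imine carbon and facing the lone pair of nitrogen, to the nitrogen of a 1-azadiene, giving a dienamine. The reactant `CC(C)=C/C=N/C[Si](C)(C)C` is an imine whose carbon C9 is joined through C1 to a carbon-carbon double bond, and N7, C9, C1 and C5 make up its azadiene. Its imine double bond is drawn with C1 and the trimethylsilylmethyl group trans to each other. The product `[CH2:3]=[C:5](C)/[CH:1]=[CH:9]\[NH:7]C[Si](C)(C)C` is a dienamine, with N7 now an amine nitrogen. The chain N7, C9, C1, C5, C3 spans five atoms, and H3 stands at the C3 end on the reactant side and at the N7 end on the product side. On the product side, H3-N7 is a new bond and H3-C3 is gone. C3-C5 rises to a double bond, and this makes C3 a methylene end. C1-C9 also rises to a double bond, drawn with N7 and C5 cis to each other. C5-C1 drops to a single bond, and C9-N7 drops to a single bond. Neither side carries a formal charge. Both reaction energies are taken between the reactant and the product, each at its lowest located minimum, the reactant side's energy being taken off the product side's; energies, geometries and harmonic frequencies alike come from B3LYP-D3(BJ)/def2-SVP, gas phase; throughout this class one molecule becomes another. For this step the calculation gives a reaction energy of 5.0 kcal/mol in electronic energy and of 6.0 kcal/mol with zero-point energy: its correction is +1.0 kcal/mol. Every vibration keeps some energy even at absolute zero, its zero-point energy; the number of molecules stays the same, so no free motion is traded for vibration: the correction comes from vibrations that have grown stiffer or softer. Leaving the class aside and counting all 14,077 computed steps in which one molecule becomes another, none larger than 26 non-hydrogen atoms, the median correction is 0.0 kcal/mol, four in five from -0.9 kcal/mol to +1.8 kcal/mol; for any such step of a class not counted here the electronic reaction energy stands as the estimate; margin 1.8 kcal/mol. For the 71 steps counted in this class alone the correction has a median of +0.9 kcal/mol and spans +0.8 kcal/mol to +1.2 kcal/mol in four cases of five; this step lies inside that range. The reaction energy with zero-point energy of a further step of this class is estimated by its electronic reaction energy plus 0.9 kcal/mol, the margin being 0.3 kcal/mol (how far that range reaches from its median); a margin here is on the correction alone, not on the reaction energy's own accuracy. Here the rule by the count of molecules leaves 5.0 kcal/mol as it stands, and the calculation gives 6.0 kcal/mol: a gap of 1.0 kcal/mol, inside that rule's margin of 1.8 kcal/mol. By the class's rule the estimate is 5.0 kcal/mol plus 0.9 kcal/mol, or 5.9 kcal/mol: a gap of 0.1 kcal/mol to the computed 6.0 kcal/mol, inside that rule's margin of 0.3 kcal/mol; the nearer estimate is the class's.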